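The groups at the reacting atoms can be read straight off the reaction as drawn: `CC[C:5](=O)[O:3]/[C:2](C)=[N:7]/C>>CC[C:5](=O)[N:7](C)[C:2](C)=[O:3]`. The step drawn here, read from left to right, is a Mumm rearrangement.

What does the reactant carry at each reacting atom? C5 is a carbonyl carbon: it bears an ethyl group and a doubly bonded oxygen, and its third bond goes to O3. O3 is a bridging oxygen with two single bonds, one to C5 and one to C2. C2 bears a methyl group, is singly bonded to O3 and is joined to N7 by a double bond. N7 bears a methyl group as its one substituent beside C2. None of these four atoms carries a hydrogen, and the molecule contains no ring.

How are the two atoms of the new bond related in the reactant? C5 and N7 are not bonded to each other. The chain between them runs through O3 and C2, and one molecule is all that the step contains: no second partner is drawn on either side.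

Which bonds change? N7-C5 forms and O3-C5 breaks, so the propanoyl group, made up of C5 with its ethyl group and its carbonyl oxygen, passes from O3 to N7. C2-O3 rises to a double bond. C2-N7 drops to a single bond.

What is new in the product? N7 now bears three carbon substituents: its methyl group, C2 and C5. O3 is now a carbonyl oxygen on C2, so two carbonyl groups stand on the one nitrogen.

Geometries from B3LYP-D3(BJ)/def2-SVP; on them electronic energies in the gas phase, barriers from the reactant at its lowest located minimum. -0.9 kcal/mol: by so much this step's barrier moves from B3LYP/def2-SVP, 19.2 kcal/mol, to B3LYP-D3(BJ)/def2-SVP, 18.3 kcal/mol. The 96 steps of its class computed alike show -0.9 kcal/mol in the median for that change, eight of ten between -1.9 kcal/mol and +0.3 kcal/mol: this step lies inside that span. A next step of this class computed alike: its barrier at B3LYP/def2-SVP plus the class's median, give or take 1.2 kcal/mol, is what to expect at B3LYP-D3(BJ)/def2-SVP: it held in eight of ten or more of these steps. For this step the sum is 18.3 kcal/mol and the barrier at B3LYP-D3(BJ)/def2-SVP 18.3 kcal/mol: 0.0 kcal/mol apart, within the allowance; without the median added the miss is 0.9 kcal/mol; this step is itself among the 96 steps counted.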